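`[N-:8]=[N+:4]=[O:2].COC[C:5](C)=[CH2:3]`

The ring of atoms in which the bonds change at the saddle point holds five atoms, O2, N4, N8, C5 and C3, in this step: `[N-:8]=[N+:4]=[O:2].COC[C:5](C)=[CH2:3]>>COC[C@:5]1(C)[N:8]=[N:4][O:2][CH2:3]1`.

As drawn, from left to right, this step is a 1,3-dipolar cycloaddition of nitrous oxide to an alkene.

What must change on the way across? Nitrous oxide is drawn as a chain with O2 at one end, N8 at the other and N4 in the middle. The alkene has a methylene end, C3, and a second carbon, C5, that carries a methyl group and a methoxymethyl group. Two bonds form: O2-C3 and N8-C5. C3-C5 drops to a single bond, and O2-N4 drops to a single bond. The product, as drawn, is a five-membered ring in which O2 is bonded to N4 and C3, and N8 is bonded to N4 and C5.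

Where were the structures found? The saddle point and the minima on both sides were optimised at B3LYP-D3(BJ)/def2-SVP, and every other level here is a single point on those geometries.

How high is the barrier at each level? What follows is electronic energy at B3LYP-D3(BJ)/def2-SVP in the gas phase, with each barrier counted from the separated molecules, wherever nothing else is named. The calculation gives the step a barrier of 24.3 kcal/mol in electronic energy above the separated molecules at B3LYP-D3(BJ)/def2-SVP in the gas phase. The first single point yields a barrier of 24.7 kcal/mol in electronic energy above the separated molecules at PBE0-D3(BJ)/def2-SVP//B3LYP-D3(BJ)/def2-SVP in the gas phase. The second single point yields a barrier of 29.7 kcal/mol in electronic energy above the separated molecules at ωB97M-V/def2-TZVP//B3LYP-D3(BJ)/def2-SVP in the gas phase.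

What lies between the two sides of the equation? The optimised structures carry a reaction energy that comes to -8.5 kcal/mol in electronic energy between the separate, relaxed molecules of the two sides at B3LYP-D3(BJ)/def2-SVP in the gas phase. The first single point brings a reaction energy that comes to -13.4 kcal/mol in electronic energy between the separate, relaxed molecules of the two sides at PBE0-D3(BJ)/def2-SVP//B3LYP-D3(BJ)/def2-SVP in the gas phase. The second single point brings a reaction energy that comes to -12.8 kcal/mol in electronic energy between the separate, relaxed molecules of the two sides at ωB97M-V/def2-TZVP//B3LYP-D3(BJ)/def2-SVP in the gas phase.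

What separates each single-point barrier from the barrier at the level of the geometry? From B3LYP-D3(BJ)/def2-SVP to PBE0-D3(BJ)/def2-SVP//B3LYP-D3(BJ)/def2-SVP the barrier, counted from the separated molecules, moves by 0.4 kcal/mol: the two values count as about the same; both barriers are in electronic energy in the gas phase. From B3LYP-D3(BJ)/def2-SVP to ωB97M-V/def2-TZVP//B3LYP-D3(BJ)/def2-SVP the barrier, counted from the separated molecules, rises by 5.4 kcal/mol; both barriers are in electronic energy in the gas phase.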